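`C[C@@]1(C=O)C[C@@H:4]2[CH:5]=[N:8][C@@:7]1(C)[N:2]=[N:1]2`

Find C7-N2 and N1-C4 in this reaction, the two bonds that have to break: `C[C@@]1(C=O)C[C@@H:4]2[CH:5]=[N:8][C@@:7]1(C)[N:2]=[N:1]2>>C[C@@]1(C=O)C[CH:4]=[CH:5][N:8]=[C:7]1C.[N:1]#[N:2]`. The step drawn here, read from left to right, is a retro-Diels-Alder loss of dinitrogen from the bicyclic adduct of an azine and an alkene. And what has to be made? No new pair of atoms becomes bonded, so every other change on the drawing happens between atoms that are already neighbours.

What do you have on the left? In `C[C@@:7]12[N:8]=[CH:5][C@@H:4](C[C@@]1(C)C=O)[N:1]=[N:2]2` you have two bridgehead carbons, C4 and C7, and three bridges of two atoms each run between them. One bridge is the pair N1 and N2, joined by a double bond. The second is the pair C5 and N8, also joined by a double bond. The third is a methylene group and a quaternary carbon, joined by a single bond.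

Now break the two bonds. What leaves? The pair N1 and N2 departs as dinitrogen, `[N:1]#[N:2]`, and you draw N2-N1 as a triple bond. What stays behind? You are left with `C[C:7]1=[N:8][CH:5]=[CH:4]C[C@@]1(C)C=O`, a single six-membered ring of five carbons and one nitrogen. Inside that ring, C5-N8 drops to a single bond, C7-N8 rises to a double bond, and C4-C5 rises to a double bond.

Check the count atom by atom, as you should with any drawing. C7 gives up N2 and takes a second bond to N8, so it still has four bonds. C4 gives up N1 and takes a second bond to C5, so it has four as well. C5 and N8 each trade one bond for another and keep their totals.

And what sits at the reacting atoms? C7 bears a methyl group and no hydrogen, and its other carbon neighbour is the quaternary carbon, which carries a second methyl group and a formyl group. C4 bears one hydrogen, and the methylene group links it to that same quaternary carbon. C5 bears one hydrogen. N8, N1 and N2 carry no substituent at all. The methyl groups, the formyl group and the methylene group appear unchanged on the right of the arrow.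

Counted from the minimum at the reactant end of the path, the energies are electronic, at B3LYP-D3(BJ)/def2-SVP in the gas phase; how far a bond has come is measured by the share made of its change in Wiberg bond order from end to end of the path. This step's barrier is 6.9 kcal/mol and its reaction energy -33.9 kcal/mol. The saddle point in numbers: C7-N2 1.81 Å (bond order 0.57) and N1-C4 1.83 Å (bond order 0.58). At the saddle point the two breaking bonds have come 38% of their way on the mean; its class, 376 steps computed alike, has a median of 39%, with eight of ten from 36% to 42%: this step lies inside that span. Halved at the median of their reaction energies, -35.3 kcal/mol, these steps show a median of 38% at the saddle points of the more downhill half and of 39% in the other half: within a point of each other: in this class the two halves do not part; this step is of the less downhill half. Three classes, computed alike and ordered by their median reaction energies, each with that median and, behind it, the median of how far the bonds have come at its saddle points: this step's class, 376 steps: -35.3 kcal/mol, 39%; a Chapman rearrangement, 144 steps: -18.8 kcal/mol, 46%; a retro-hetero-Diels-Alder loss of sulfur dioxide from a sultine to a diene, 276 steps: +7.3 kcal/mol, 55%. Eight of ten or more of the steps of this step's class keep within 3 points of its median; allow for as much on a next step of the class.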